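Note to self on one step: `[CH:7]#[N+:8][CH2-:5].C[C:3]#[C:4]c1ccccn1>>C[C:3]1=[C:4](c2ccccn2)[CH:7]=[N:8][CH2:5]1`.

The forecaster reasoned that the nitrile ylide should be the electron-rich side, with a high-lying occupied orbital concentrated on its methylide carbon C5, but it was probably mistaken about the site, as that orbital is usually held to be largest on the nitrile carbon C7. It reasoned from its premise that donation from C5 into the alkyne should govern the step.

The step drawn here, read from left to right, is a 1,3-dipolar cycloaddition of a nitrile ylide to an alkyne.

Partner A is `[CH:7]#[N+:8][CH2-:5]`, which bears C5, C7 and N8, and partner B is `C[C:3]#[C:4]c1ccccn1`, which bears C3 and C4.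

Reading the drawing: in partner A, N8 sits between C5 and C7. In partner B, C3 carries the methyl group and C4 carries the pyridyl ring. C7-C4 and C5-C3 are the two new bonds, and they close a five-membered ring of C3, C4, C7, N8 and C5. In the drawn product, C3 and C4 are joined by a double bond, and so are C7 and N8.

Back to the forecaster's line of thought. The forecaster reasoned that the pyridyl ring should act as a conjugating, withdrawing group on C4. The forecaster concluded that the carbon remote from that ring should be the more electrophilic end, and that C3 would be the natural partner for C5. The methyl group on C3 was thought to be too mild a donor to reverse this. From that pairing one would expect C5-C3 to be the shorter forming bond at the transition state. The forecaster expected C7-C4 to be noticeably longer, with what it took to be the less nucleophilic ylide carbon at one end and the aryl-bearing carbon at the other.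

The forecaster judged the dipole to be very reactive and the alkyne to be activated by conjugation, and it reasoned that both should ease the climb from the complex. It reasoned that the loss of the fragments' relative freedom should add to that climb. The forecaster concluded that long forming bonds and a strongly exothermic ring closure should place the transition state early on the path.

Now the calculation. The saddle point has a single imaginary frequency of 324i cm-1, and along the path the bonds change in one stage. The reacting atoms form a ring of five atoms there. C7-C4 makes up 51% of the stretching of the two forming bonds in the imaginary mode, and C5-C3 makes up 49% of the stretching of the two forming bonds in the imaginary mode.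

Start with the bond at C4. The optimised structure has C7-C4 measuring 2.38 Å at the transition state, and the forecast of 2.65 Å for C7-C4 came out 0.27 Å too long. For the bond at C3, the same structure has C5-C3 measuring 2.62 Å; the forecast of 2.25 Å for C5-C3 came out 0.37 Å too short. C5-C3 at the transition state, 2.62 Å, is longer than C7-C4, 2.38 Å. For comparison, the path finishes with C7-C4 measuring 1.48 Å at the product end of the path and C5-C3 measuring 1.51 Å.

On to the bonding. The charges are IAO charges and the bond orders are of Wiberg's kind, in the IAO basis, at B3LYP-D3(BJ)/def2-SVP. The two new bonds show C7-C4 with a bond order of 0.20 at the transition state and C5-C3 with a bond order of 0.17. How far have they come? C7-C4 has covered 18% of the way to its product bond order, and C5-C3 has covered 17% of the way to its product bond order. C7-C4 and C5-C3 are about equally far along at the transition state. Among the partners' own bonds, the saddle point has C7-N8 with a bond order of 2.17 at the transition state, C4-C3 with a bond order of 2.52 and N8-C5 with a bond order of 1.47. The two forming bonds have made 18% of their change in bond order on average. As for the saddle point's place on the path, the blind forecast that the transition state would be early holds: the saddle point is early.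

Now the frontier orbitals, worth writing down side by side. Partner A has the HOMO of partner A at -5.8 eV at B3LYP-D3(BJ)/def2-SVP and the LUMO of partner A at -0.5 eV at B3LYP-D3(BJ)/def2-SVP. Partner B has the HOMO of partner B at -6.5 eV at B3LYP-D3(BJ)/def2-SVP and the LUMO of partner B at -1.2 eV at B3LYP-D3(BJ)/def2-SVP. The gap from the HOMO of partner A to the LUMO of partner B at B3LYP-D3(BJ)/def2-SVP, 4.6 eV, is smaller than the gap from the HOMO of partner B to the LUMO of partner A at B3LYP-D3(BJ)/def2-SVP, 6.1 eV.

Charge comes next. Between the two fragments, partner A has given up 0.12 e of charge at the transition state, and partner B has taken up 0.12 e of charge at the transition state. Atom by atom, C7 goes from a charge of -0.20 e on C7 at the reactant end of the path to a charge of -0.08 e on C7 at the transition state. Its counterpart in partner A, C5, goes from a charge of -0.32 e on C5 at the reactant end of the path to a charge of -0.27 e on C5 at the transition state. On partner B, C4 goes from a charge of -0.08 e on C4 at the reactant end of the path to a charge of -0.09 e on C4 at the transition state. The methyl-bearing carbon C3 goes from a charge of 0.00 e on C3 at the reactant end of the path to a charge of -0.06 e on C3 at the transition state.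

The energies close these notes. Barriers are counted from the complex of the two partners; unless something else is named they are given in free energy (harmonic, 1 atm), in the gas phase, at ωB97M-V/def2-TZVP//B3LYP-D3(BJ)/def2-SVP. Across the whole step the calculation arrives at a reaction energy in free energy (harmonic, 1 atm) between the minima at the two ends of the path at ωB97M-V/def2-TZVP//B3LYP-D3(BJ)/def2-SVP in the gas phase that comes to -81.5 kcal/mol. The climb to the saddle point comes out as a barrier of 17.4 kcal/mol in free energy (harmonic, 1 atm) above the complex of the two partners at ωB97M-V/def2-TZVP//B3LYP-D3(BJ)/def2-SVP in the gas phase. The blind forecast of 11.0 kcal/mol for the barrier in free energy (harmonic, 1 atm) above the complex of the two partners at ωB97M-V/def2-TZVP//B3LYP-D3(BJ)/def2-SVP in the gas phase came out 6.4 kcal/mol too low.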